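Let us start with what stands on the board. Here is the furan `Br[c:8]1[cH:9][cH:2]o[cH:5]1`, a ring of five atoms with one oxygen. The bromine sits on C8, and C8 is joined to C5 on one side and to C9 on the other. C5 and C2 are the two carbons next to the ring oxygen, and each carries a hydrogen. The partner is `C[N:6]=[O:7]`, a methyl group on N6, which is doubly bonded to O7.

With labels, the whole step is `Br[c:8]1[cH:9][cH:2]o[cH:5]1.C[N:6]=[O:7]>>C[N:6]1[C@@H:2]2O[C@@H:5]([C:8](Br)=[CH:9]2)[O:7]1`. Two new bonds appear in the product: C2-N6 forms and C5-O7 forms. So the nitrogen goes to the carbon away from the bromine, and the oxygen goes to the carbon beside C8. Inside the old furan, C2-C9 drops to a single bond and C8-C5 drops to a single bond, while C9-C8 rises to a double bond that still carries the bromine. N6-O7 drops to a single bond. The product `C[N:6]1[O:7][C@H:5]2O[C@@H:2]1[CH:9]=[C:8]2Br` is bicyclic, with the old ring oxygen as a bridge between C2 and C5.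

At the saddle point the reacting atoms C2, C9, C8, C5, O7 and N6 form a ring of six atoms, and the approach is exo. This saddle point and the minima on both sides are optimised at B3LYP-D3(BJ)/def2-SVP in the gas phase; every other level is a single point on those structures.

Now the questions we want on the board. How high is the barrier at the level of the geometries? What does the same saddle point give at each of the other levels? And by how much does each differ from the starting value?

Before any energy, the convention: energies are given in electronic energy at B3LYP-D3(BJ)/def2-SVP in the gas phase, unless something else is named, and a barrier is counted from the separated molecules.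

For the barriers, keeping the structures of the saddle point and of the minima on both sides as B3LYP-D3(BJ)/def2-SVP gave them, the barrier in electronic energy above the separated molecules in the gas phase is 16.0 kcal/mol at B3LYP-D3(BJ)/def2-SVP, 19.6 kcal/mol at B3LYP-D3(BJ)/def2-TZVP and 20.4 kcal/mol at ωB97X-D/def2-SVP.

The reaction energies get their own corner of the board. At the level of the geometries we find a -5.3 kcal/mol reaction energy in electronic energy between the separate, relaxed molecules of the two sides at B3LYP-D3(BJ)/def2-SVP in the gas phase. Next in our order comes a -1.4 kcal/mol reaction energy in electronic energy between the separate, relaxed molecules of the two sides at B3LYP-D3(BJ)/def2-TZVP//B3LYP-D3(BJ)/def2-SVP in the gas phase. The remaining single point yields a -8.2 kcal/mol reaction energy in electronic energy between the separate, relaxed molecules of the two sides at ωB97X-D/def2-SVP//B3LYP-D3(BJ)/def2-SVP in the gas phase.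

Then the shifts of the barrier, in the same order of levels. Going from B3LYP-D3(BJ)/def2-SVP to B3LYP-D3(BJ)/def2-TZVP//B3LYP-D3(BJ)/def2-SVP, in electronic energy in the gas phase, raises the barrier, counted from the separated molecules, by 3.6 kcal/mol. Going from B3LYP-D3(BJ)/def2-SVP to ωB97X-D/def2-SVP//B3LYP-D3(BJ)/def2-SVP, in electronic energy in the gas phase, raises the barrier, counted from the separated molecules, by 4.4 kcal/mol. Outside that comparison, ωB97M-V/def2-TZVP, which benchmarks usually find more accurate, gives this step a barrier of 22.4 kcal/mol and a reaction energy of -8.5 kcal/mol on the same geometries.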